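In `c1cc(C2(C(c3ccccc3C2=O)=O)CCCC[N:3](CC(=O)O)C)ccc1.[CH3:8][Br:1]>>c1c2C(C(C(c2ccc1)=O)(c1ccccc1)CCCC[N+:3](C)([CH3:8])CC(=O)O)=O.[Br-:1]`, one bond has to be made and one has to be broken: N3-C8 forms and C8-Br1 breaks. The step is a displacement of halide from an alkyl halide by a tertiary amine. In the substrate, N3 carries a methyl group, a methylene joined to a carboxylic acid group, and a four-carbon chain. That chain is attached to a ring carbon that also bears a phenyl group, in a five-membered ring with two ketone groups. In the product, N3 carries a formal positive charge, and bromide stands apart as the anion.

One saddle point lies between these two sides, yet several numbers can be quoted as its barrier. Which kind of energy is being quoted? From what is it counted? For the energies here, counting starts at the separated molecules, with gas-phase electronic energy, except where stated. A neural network potential named OrbMol v2 provided coordinates and energies.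

The bare electronic energy comes first, and this step has a 17.9 kcal/mol barrier in electronic energy above the isolated molecules. What happens when the vibrations enter the count? In the treatment after Grimme, each vibration's entropy lies between that of a harmonic oscillator and that of a free rotor, the softer vibrations lying closer to the rotor, while zero-point energy and enthalpy stay harmonic. With that treatment, on the scale of free energy (low modes after Grimme, 1 atm and 298 K), the barrier from the separate molecules lies 15.1 kcal/mol above its value in electronic energy. The step then has a 33.0 kcal/mol barrier in free energy above the isolated molecules. A single initial conformer lies behind the barrier.

The zero of the count is a separate choice. The same saddle point can be set against the two molecules apart, or against the minimum that the two partners form with each other. How far apart do these two references lie? Here, counting from the complex of the two partners instead of the isolated molecules adds 5.9 kcal/mol to the electronic barrier. The second reference gives a 23.8 kcal/mol barrier in electronic energy above the complex of the two partners. Its counterpart is a 27.5 kcal/mol barrier in free energy above the complex of the two partners. The potential approximates ωB97M-V/def2-TZVPD.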